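Start with the groups on the reacting atoms of this step: `C=C1[CH-:1][C@@H:8](O)[N@@+:6]1(C)O>>C=C(/[CH:1]=[CH:8]\O)[N:6](C)O`. The class of this step gathers steps that start from one molecule, drawn from a public data set and recomputed alike, in each of which, as here, a carbon-nitrogen bond breaks and a carbon-carbon single bond becomes a double bond. For the class it counts which bonds change and which of them share an atom, nothing else in the molecule; no member has more than 10 non-hydrogen atoms. What do you see at C1? It carries one hydrogen and the formal negative charge, and it is bonded to C8 and to a ring carbon that bears a methylene group through an exocyclic double bond. And at C8? You find one hydrogen and a hydroxyl group. N6 carries the formal positive charge, a methyl group and a hydroxyl group, and it is bonded to C8 and to that same methylene-bearing carbon. How big is the ring as drawn? It has four atoms: three carbons and one nitrogen. The molecule as a whole is neutral, with its two opposite formal charges across the ring from each other, C1 and N6 each standing one atom away from C8. Which bonds change? The N6-C8 bond breaks, and C8-C1 rises to a double bond. What is new in the product? You now have an open chain with formal charges nowhere in it. C8 is the hydroxyl-bearing end of the new double bond, C1 bears one hydrogen on that double bond, and N6 is a neutral nitrogen with three single bonds. Gas phase, electronic energies, barriers from the minimum at the reactant end of the path; the geometries come from B3LYP-D3(BJ)/def2-SVP. From B3LYP/def2-SVP to B3LYP-D3(BJ)/def2-SVP this step's barrier goes from 8.2 kcal/mol to 8.4 kcal/mol: by +0.2 kcal/mol. Of its class 87 steps are computed alike: for them that move has a median of +0.2 kcal/mol, and eight of ten lie between -0.1 kcal/mol and +0.5 kcal/mol: this step lies inside that span. In the median the class hardly moves, by +0.2 kcal/mol: what matters is the allowance; the barrier at B3LYP-D3(BJ)/def2-SVP of a next step computed alike is estimated by its barrier at B3LYP/def2-SVP with the class's median added, give or take 0.3 kcal/mol: it held in eight of ten or more of these steps. Taken as it is, this step's barrier at B3LYP/def2-SVP misses the one at B3LYP-D3(BJ)/def2-SVP by 0.2 kcal/mol; adding the median gives 8.4 kcal/mol and leaves 0.0 kcal/mol: within the allowance. This step is itself among the 87 steps counted.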